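A: Start with what is drawn: `CC(=O)c1ccc([C:9]([S:4][CH2:1][CH:6]=[CH2:3])=[CH2:7])cc1`. C9 carries three things: the methylene end C7 by a double bond, the sulfur S4, and an aryl ring with an acetyl group para to C9. S4 links on to the allyl chain, running C1, then C6, then the terminal C3, and that chain bears no further group.

B: So the aryl ring sits directly on a reacting atom, and the acetyl group stands opposite C9 on that ring. What happens to these atoms?

A: The drawn change is `CC(=O)c1ccc([C:9]([S:4][CH2:1][CH:6]=[CH2:3])=[CH2:7])cc1>>CC(=O)c1ccc([C:9](=[S:4])[CH2:7][CH2:3][CH:6]=[CH2:1])cc1`. C7-C3 forms and S4-C1 breaks. C9-S4 rises to a double bond and C1-C6 gains double-bond character. C7-C9 and C6-C3 each drop to a single bond.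

B: And the fork? Does one path make other bonds than the other?

A: The bonds are the same on both. Each path starts from this one reactant and ends at `C=CCCC(=S)c1ccc(C(C)=O)cc1`. At the transition state the reacting atoms form a ring of six atoms, and the paths go by the shape of that ring: boat on one, chair on the other.

B: What would one expect from the structures alone?

A: The forecaster expected that the chair path would have the lower barrier. The forecaster reasoned that the boat would bring the two ends of the ring into an eclipsed arrangement, and that the chair would keep everything staggered. It reasoned that the unsubstituted allyl chain would give the boat no relief. The forecaster judged that the aryl group on C9 would distinguish little between the two shapes. The forecaster thought that long bonds to sulfur would make the ring larger and floppier, and that the boat would then eclipse less severely. The forecaster expected that this would narrow the margin of the chair over the boat. The level is ωB97M-V/def2-TZVP//B3LYP-D3(BJ)/def2-SVP in the gas phase and the energies are given in electronic energy, unless something else is named; a barrier is counted from the reactant at its lowest located minimum. Now the two barriers: the blind forecast that the chair path would have the lower barrier holds: the barrier in electronic energy above the reactant at its lowest located minimum at ωB97M-V/def2-TZVP//B3LYP-D3(BJ)/def2-SVP in the gas phase on the boat path, 31.9 kcal/mol, is higher than that on the chair path, 25.6 kcal/mol. The blind forecast of 2.5 kcal/mol for the gap by which the chair path would lie below the other, both barriers taken in electronic energy above the reactant at its lowest located minimum at ωB97M-V/def2-TZVP//B3LYP-D3(BJ)/def2-SVP in the gas phase, came out 3.8 kcal/mol too small.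

B: What is the gap itself?

A: The barrier in electronic energy above the reactant at its lowest located minimum at ωB97M-V/def2-TZVP//B3LYP-D3(BJ)/def2-SVP in the gas phase of the chair path lies 6.3 kcal/mol below that of the boat path, and the chair path is favoured over the boat path, of the paths computed.

B: Now the saddle points. Where do the two changing sigma bonds stand on each path?

A: By bond order is meant the Wiberg bond order in the IAO basis, by charge the IAO charge, at B3LYP-D3(BJ)/def2-SVP. The transition state is central in both paths. For the forming bond, C7-C3 at the chair transition state, 2.09 Å, is shorter than that bond at the boat transition state, 2.18 Å. For the breaking bond, S4-C1 at the chair transition state, 2.27 Å, is shorter than that bond at the boat transition state, 2.41 Å.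

B: And the charges on the atoms of the ring?

A: The two paths are about the same in the charge on C7, the charge on C1 and the charge on C3, all at the transition state. The atom left to read is S4, and there the charge on S4 at the boat transition state, -0.06 e, is more negative than that at the chair transition state, -0.02 e.

B: What about the two ends of the reaction?

A: For the overall change, the reaction energy in electronic energy between the separate, relaxed molecules of the two sides at ωB97M-V/def2-TZVP//B3LYP-D3(BJ)/def2-SVP in the gas phase on the boat path, -2.0 kcal/mol, and that on the chair path, -2.2 kcal/mol, are about the same.

B: And the energies from the method used for the geometries?

A: The barrier in electronic energy above the reactant at its lowest located minimum at B3LYP-D3(BJ)/def2-SVP in the gas phase on the chair path, 18.8 kcal/mol, is lower than that on the boat path, 23.9 kcal/mol.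

B: Does the barrier go along with the C7-C3 distance at the transition state?

A: In this pair the lower barrier in electronic energy above the reactant at its lowest located minimum at ωB97M-V/def2-TZVP//B3LYP-D3(BJ)/def2-SVP in the gas phase goes with the shorter C7-C3 distance at the transition state.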